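The pentafluorophenyl member, `C[C:1]([CH3:3])=[C:9](C)[C:5](c1c(F)c(F)c(F)c(F)c1F)=[O:7]>>C[C:1](=[CH2:3])/[C:9](C)=[C:5](/c1c(F)c(F)c(F)c(F)c1F)[OH:7]`, and the 4-cyanophenyl member, `C[C:1]([CH3:3])=[C:9](C)[C:5](c1ccc(C#N)cc1)=[O:7]>>C[C:1](=[CH2:3])/[C:9](C)=[C:5](/c1ccc(C#N)cc1)[OH:7]`. One class holds both reactions shown: taken from left to right as drawn, either one is a [1,5] sigmatropic shift of hydrogen from a methyl group, cis to the carbonyl group, to the oxygen of an enone or enal, giving a dienol.

The single change between the two: the aryl group on C5, pentafluorophenyl in the pentafluorophenyl member and 4-cyanophenyl in the 4-cyanophenyl member. Left-hand side, for both: an aryl ketone, with C5 double-bonded to O7 and joined to C9; C9 is double-bonded to C1, and C1 carries the methyl carbon C3, which holds H3. Right-hand side, for both: a dienol, with the former H3 on O7 and a methylene end at C3. New on the right is H3-O7; H3-C3 is gone. C3-C1 rises to a double bond, and so does C9-C5. C1-C9 drops to a single bond, and so does C5-O7. The changed group stands directly on C5 on both sides, an atom whose bonds change: on the left C5 is the carbonyl carbon, on the right the enol carbon bearing O7. What tells the two groups apart lies further off, out on the ring. The pentafluorophenyl member has five fluorine atoms, one on each ring carbon apart from the one bonded to C5. The 4-cyanophenyl member has one cyano group, on the ring carbon opposite the one bonded to C5.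

Neither kind of energy has structures of its own: structures and harmonic frequencies are those of B3LYP-D3(BJ)/def2-SVP; a difference of 1.0 kcal/mol or less is too close to call; above that, the lower reaction energy is the more negative or less positive one; a reaction energy is, for both members, the difference between the reactant and the product, each at its lowest located minimum, left-hand side subtracted from right-hand side; the reaction energies compared come from the single level B3LYP-D3(BJ)/def2-SVP, for the gas phase; free energy is meant at 298.15 K, with each molecule as an ideal gas at 1 atm. In electronic energy, 9.1 kcal/mol is computed as the reaction energy of the pentafluorophenyl member, 10.5 kcal/mol as that of the 4-cyanophenyl member; the pentafluorophenyl member's reaction energy is the lower of the two, by 1.4 kcal/mol. In free energy the reaction energy of the pentafluorophenyl member is 10.4 kcal/mol and that of the 4-cyanophenyl member 12.1 kcal/mol; the pentafluorophenyl member's reaction energy is the lower of the two, by 1.7 kcal/mol. The difference, the 4-cyanophenyl member's reaction energy less the pentafluorophenyl member's, is itself a reaction energy: that of a formal exchange, the 4-cyanophenyl member's reaction run forwards and the pentafluorophenyl member's run backwards. From electronic energy to free energy, +1.3 kcal/mol is the shift of the pentafluorophenyl member's reaction energy and +1.6 kcal/mol that of the 4-cyanophenyl member's; that takes the difference from +1.4 kcal/mol to +1.7 kcal/mol: a change of 0.3 kcal/mol. Within the class (148 counted pairs from 120 reactions), by size, reaction energies shift by 1.3 kcal/mol in the median and differences change by 0.3 kcal/mol; eight in ten differences change by no more than 0.5 kcal/mol; 89 pairs can be ranked in electronic energy, and in free energy the ranking is unchanged in 77, reversed in none and lost, as too close, in 12; this pair was itself counted for the class. For a pair of the class that was not counted, the difference in free energy can be put equal to the one in electronic energy, a rule that is off by 0.5 kcal/mol or less eight times out of ten; the ranking is kept in 77 of 89 ranked pairs; single reaction energies are shifted at least twice as much, 1.3 kcal/mol against 0.3 kcal/mol in the median; the accuracy of the harmonic treatment is not what these counts test. This pair: a change of 0.3 kcal/mol in the difference, within the 0.5 kcal/mol that covers eight pairs in ten; the ranking is the same both times: the pentafluorophenyl member lies lower in electronic energy and in free energy.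

How often such an estimate holds was counted on some computed cases of the class; for further cases it may hold less often.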